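Drawn whole, the step is `Cl/[CH:5]=[CH:7]\[CH:8]=[CH2:9].N#C[C:1]#[CH:6]>>N#C[C:1]1=[CH:6][CH2:9][CH:8]=[CH:7][C@@H:5]1Cl`.

The step drawn here, read from left to right, is a Diels-Alder reaction with an alkyne as the dienophile.

What sits on the reacting atoms? At one end of the diene, C5 carries a chlorine, drawn on the same side of C7-C5 as C8; the other end, C9, is a methylene end. On the alkyne, C1 carries the cyano group and C6 a hydrogen.

Which molecules stand on the two sides? On the left are two open chains, the diene with its chlorine and the alkyne with its cyano group. On the right is one molecule, a six-membered ring that holds both groups.

Which bonds are new? Two bonds form: C9-C6 joins the methylene end to the hydrogen-bearing carbon of the alkyne, and C5-C1 joins the two carbons that carry the groups. No bond breaks.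

What becomes of the bonds between the reacting carbons? C7-C5 drops to a single bond, and C9-C8 drops to a single bond. C8-C7 rises to a double bond. C6-C1, a triple bond in the alkyne, is a double bond in the product.

What is new at C5? In the product it is drawn as a stereocentre.

The class is one in which two molecules become one; a reaction energy here is the product side's energy less the reactant side's, taken between the separate, relaxed molecules of the two sides; everything here is at B3LYP-D3(BJ)/def2-SVP in the gas phase, the geometries and harmonic frequencies too. For this step the calculation gives a reaction energy of -66.3 kcal/mol in electronic energy and of -61.3 kcal/mol with zero-point energy: its correction is +5.0 kcal/mol. Zero-point energy is what vibrations hold even at absolute zero; where two molecules join, part of their translation and rotation turns into new vibrations, which add to the product side's zero-point energy. For the 22,029 computed steps of whatever class in which two molecules become one, the largest with 28 non-hydrogen atoms, the median of the corrections is +4.5 kcal/mol and four in five fall between +3.4 kcal/mol and +5.6 kcal/mol; where no class is known, add 4.5 kcal/mol to the electronic reaction energy and keep a margin of 1.1 kcal/mol. That count is mostly of cycloadditions, though, and a whole class of any kind can lie outside its margin. For the 121 steps counted in this class alone the correction has a median of +4.5 kcal/mol and spans +3.7 kcal/mol to +5.2 kcal/mol in four cases of five; the step told here stands inside that range. The reaction energy with zero-point energy of a further step of this class is estimated by its electronic reaction energy plus 4.5 kcal/mol, the margin being 0.8 kcal/mol, as far as that range reaches from the median; the margins told here describe the correction's spread, not the reaction energy's accuracy. Worked on this step, the rule by the count of molecules gives -61.8 kcal/mol; computed: -61.3 kcal/mol; 0.5 kcal/mol apart, inside the count's margin of 1.1 kcal/mol. Worked with the class's median, -66.3 kcal/mol plus 4.5 kcal/mol comes to -61.8 kcal/mol, 0.5 kcal/mol from the computed -61.3 kcal/mol, inside the class's margin of 0.8 kcal/mol; of the two rules neither lands nearer.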